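What bonds have to be made and broken to take `C[C:1]#[N+:7][N-:2][C:5](C1CCCC1)=[CH2:6]>>C[C:1]1=[N:7][N:2]=[C:5](C2CCCC2)[CH2:6]1` from left to right?

The step drawn here, read from left to right, is a 1,5-electrocyclisation of an N-vinyl nitrile imine.

The one bond that forms is C1-C6, and it joins the two ends of the labelled chain. No bond breaks as drawn, and the other changes are changes of order. C1-N7 drops from a triple bond to a double bond. C5-C6 drops to a single bond. N2-C5 rises to a double bond. The nitrogen-nitrogen bond is drawn as a single bond on both sides of the arrow, and the drawing gives it no change.

Now read the reactant along that chain, from the left. C1 carries a methyl group and stands in a triple bond to N7. N7 bears a formal positive charge and its neighbour N2 a formal negative charge, so the two charges sit on adjacent atoms and the molecule as a whole is neutral. N2 has two neighbours, N7 and C5. C5 is the branching atom: it holds N2, the cyclopentyl group and, through a double bond, C6. C6 is a methylene end with two hydrogens and no further heavy atom. The five atoms C1, N7, N2, C5 and C6 thus make an open line, and the methyl and cyclopentyl groups stand outside it. The cyclopentyl group is a saturated ring of five carbons, it stands on C5 in both drawings, and the methyl group stands on C1 in both. No hydrogen changes its atom.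

The product, `C[C:1]1=[N:7][N:2]=[C:5](C2CCCC2)[CH2:6]1`, holds a new five-membered ring of C1, N7, N2, C5 and C6, closed by C1-C6. Neither nitrogen carries a formal charge in it. C1 now bears the methyl group, C6 and a double bond to N7, and C5 bears the cyclopentyl group, C6 and a double bond to N2. C6 keeps its two hydrogens and stands in the ring between C1 and C5.

Both barriers count from the reactant at its lowest located minimum, at B3LYP-D3(BJ)/def2-SVP, with geometries and harmonic frequencies of that level, as an ideal gas at 298.15 K and 1 atm; in this class one molecule passes through the saddle point.

Added here are the changes in zero-point energy and thermal enthalpy and the entropy term, which is minus the temperature times the change in entropy.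

In electronic energy 17.9 kcal/mol, in free energy 17.7 kcal/mol: this reaction's correction comes to -0.2 kcal/mol.

Four in five of 99 counted reactions of the class show a correction from -0.1 kcal/mol to +1.2 kcal/mol, median +0.7 kcal/mol; here it lies under that range.

For a further reaction of the class: its electronic barrier plus 0.7 kcal/mol, margin 0.8 kcal/mol: enough in at least four of five counted reactions.

17.9 kcal/mol plus 0.7 kcal/mol makes 18.6 kcal/mol; computed: 17.7 kcal/mol; the gap, 0.9 kcal/mol, lies outside the margin.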